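How much does the barrier of this step differ from one level of theory to another when the structures stay the same?

Two bonds have to be made in `C/[CH:8]=[N+:3](/C)[O-:7].CN(C)C(=O)C[C:4]#[CH:5]>>CN(C)C(=O)C[C:4]1=[CH:5][O:7][N:3](C)[C@H:8]1C`: C8-C4 and O7-C5. Neither side loses an atom. C8-N3 drops to a single bond, and C4-C5, drawn triple on the left, is drawn double on the right. In the product, C4, C5, O7, N3 and C8 make up a five-membered ring; C8 and N3 each carry a methyl group, and C4 carries the methylene that leads to the dimethylamide group.

The step drawn here, read from left to right, is a 1,3-dipolar cycloaddition of a nitrone to an alkyne.

Between the two sides lies a saddle point at which the reacting atoms form a ring of five atoms. That saddle point and the minima on both sides were optimised at B3LYP-D3(BJ)/def2-SVP in the gas phase; every other level here is a single point on those structures. Two questions are open. What does a change of level do to the barrier, and how high is the barrier at each level?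

For what comes, energies are given in electronic energy at B3LYP-D3(BJ)/def2-SVP in the gas phase and a barrier is counted from the separated molecules, unless something else is named.

Begin with the shifts. With those structures kept, going from B3LYP-D3(BJ)/def2-SVP to B3LYP/6-31G(d)//B3LYP-D3(BJ)/def2-SVP, in electronic energy in the gas phase, raises the barrier, counted from the separated molecules, by 8.9 kcal/mol. For the second single-point level, going from B3LYP-D3(BJ)/def2-SVP to M06-2X/6-311+G(d,p)//B3LYP-D3(BJ)/def2-SVP, in electronic energy in the gas phase, raises the barrier, counted from the separated molecules, by 5.4 kcal/mol.

Now for the barriers themselves, starting from the geometry's own level: keeping the structures of the saddle point and of the minima on both sides as B3LYP-D3(BJ)/def2-SVP gave them, the barrier in electronic energy above the separated molecules in the gas phase is 7.1 kcal/mol at B3LYP-D3(BJ)/def2-SVP, 16.0 kcal/mol at B3LYP/6-31G(d) and 12.5 kcal/mol at M06-2X/6-311+G(d,p).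

You can also ask how the two sides of the step stand to each other. What is the reaction energy at each level? For the geometry's own level the calculation has a reaction energy that comes to -49.4 kcal/mol between the separate, relaxed molecules of the two sides, in electronic energy at B3LYP-D3(BJ)/def2-SVP in the gas phase. The first single-point level brings a reaction energy that comes to -43.5 kcal/mol between the separate, relaxed molecules of the two sides, in electronic energy at B3LYP/6-31G(d)//B3LYP-D3(BJ)/def2-SVP in the gas phase. The second single-point level brings a reaction energy that comes to -47.2 kcal/mol between the separate, relaxed molecules of the two sides, in electronic energy at M06-2X/6-311+G(d,p)//B3LYP-D3(BJ)/def2-SVP in the gas phase.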